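`C1C[C:6]([CH3:5])=[C:4]([C:8](C2CC2)=[O:3])C1>>C1C[C:6](=[CH2:5])/[C:4](=[C:8](/C2CC2)[OH:3])C1`

`O=[N+]([O-])c1cccc([C:8]([C:4]2=[C:6]([CH3:5])CCC2)=[O:3])c1>>O=[N+]([O-])c1cccc(/[C:8](=[C:4]2\CCC[C:6]2=[CH2:5])[OH:3])c1`

Read from left to right, both reactions drawn here are of one class: each is a [1,5] sigmatropic shift of hydrogen from a methyl group, cis to the carbonyl group, to the oxygen of an enone or enal, giving a dienol.

The single change between the two structures is the group on C8: the cyclopropyl group in the cyclopropyl member, the 3-nitrophenyl group in the 3-nitrophenyl member. The cyclopropyl group is a ring of three carbons; the 3-nitrophenyl group is a benzene ring with a nitro group meta to its point of attachment. The rest of the two molecules is identical. Each reactant is a ketone built on a cyclopentene ring, a ring of five carbons with one double bond. That ring double bond is C6-C4. C6 bears the methyl carbon C5, and one of the hydrogens on C5 is H5. C4 bears the carbonyl carbon C8, which is double-bonded to O3.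

The bond changes are the same for the cyclopropyl member and the 3-nitrophenyl member. H5-O3 forms and H5-C5 breaks. C5-C6 rises to a double bond, and C4-C8 rises to a double bond. C6-C4 drops to a single bond, and C8-O3 drops to a single bond.

The changed group sits directly on C8, an atom that carries two of these bonds, C4-C8 and C8-O3. Its own bond to C8 is drawn single on both sides.

Each product is a dienol. C5 is now a methylene end double-bonded to the ring atom C6, C4 is double-bonded to C8 outside the ring, and C8 bears the hydroxyl oxygen O3 along with its cyclopropyl or 3-nitrophenyl group.

Each structure is the one optimised in the gas phase, with the solvent model added by a single-point calculation; gaps of 1.0 kcal/mol or less are left uncalled; both members' barriers are counted from the reactant at its lowest located minimum; the kind of energy and the level stay the same throughout: electronic energy, at B3LYP-D3(BJ)/def2-SVP.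

In the gas phase, the cyclopropyl member has a barrier of 29.6 kcal/mol and the 3-nitrophenyl member one of 28.3 kcal/mol; between the two lies a gap of 1.3 kcal/mol, the 3-nitrophenyl member being the lower.

In a conductor-like polarizable continuum model of toluene one finds a barrier of 30.2 kcal/mol for the cyclopropyl member and of 29.0 kcal/mol for the 3-nitrophenyl member, a gap of 1.2 kcal/mol with the 3-nitrophenyl member as the lower.

From the gas phase to the conductor-like model of toluene the cyclopropyl member's barrier moves by +0.6 kcal/mol and the 3-nitrophenyl member's by +0.7 kcal/mol: the gap (the 3-nitrophenyl member's barrier less the cyclopropyl member's) goes from -1.3 kcal/mol to -1.2 kcal/mol and so moves by 0.1 kcal/mol.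

For the 199 pairs counted in this class, which 138 reactions make up, a barrier's move has a median size of 0.6 kcal/mol, a gap's move one of 0.1 kcal/mol, and eight of ten gaps move by no more than 0.3 kcal/mol; where the gap is called in the gas phase, in 77 pairs, the order holds in the conductor-like model of toluene in 69, turns in none and is too close to call in 8; this pair is one of those counted.

When a further pair of the class is taken up, the gap in the conductor-like model of toluene is estimated as the gap in the gas phase, plus or minus 0.3 kcal/mol in eight cases of ten; against a gap's 0.1 kcal/mol, a barrier's own median move is 0.6 kcal/mol: twice as much or more; the 0.3 kcal/mol comes from the spread of the gaps' moves and says nothing of the error of the continuum model.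

With 0.1 kcal/mol, the move of this pair's gap lies within the allowance of 0.3 kcal/mol; the order of the two holds, with the 3-nitrophenyl member the lower in the gas phase as in the conductor-like model of toluene.

How often such an estimate holds was counted on some computed cases of the class; for further cases it may hold less often.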